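`CCO[C@]1(C)C[C@@H:3]2[C:6](=O)[O:8][C@H:1]1[CH:2]=[CH:7]2`

An ethoxy group and a methyl group share one ring carbon next to C1, and a ring methylene stands next to C3: `CCO[C@]1(C)C[C@@H:3]2[C:6](=O)[O:8][C@H:1]1[CH:2]=[CH:7]2>>O=[C:6]=[O:8].CCO[C@]1(C)C[CH:3]=[CH:7][CH:2]=[CH:1]1`. As drawn, from left to right, this step is a retro-Diels-Alder loss of carbon dioxide from the bicyclic adduct of a 2-pyrone and an alkene. The left side holds one molecule, a bicycle with C1 and C3 as its bridgeheads. Three two-atom bridges join them: the ester bridge of C6 and O8, the alkene bridge of C2 and C7, and a saturated bridge made of the methylene and the carbon bearing ethoxy and methyl. C1 carries one hydrogen and the ester oxygen O8. C3 carries one hydrogen and the carbonyl carbon C6, which bears a doubly bonded oxygen beside O8. The right side holds two molecules. One is carbon dioxide, built from C6, O8 and the carbonyl oxygen. The other is a six-membered carbocycle with the ring sequence C1, C2, C7, C3, the methylene and the carbon bearing ethoxy and methyl. C3-C6 breaks, and C1-O8 breaks. No new bond links two atoms that were apart on the left side. C3-C7 rises to a double bond, and C2-C1 rises to a double bond. C7-C2 drops to a single bond. O8-C6 rises to a double bond. Electronic energies in the gas phase are used throughout; a reaction energy is the difference between the separate, relaxed molecules of the two sides; only the level of the energy changes: the geometries are those of B3LYP-D3(BJ)/def2-SVP. For this step the calculation gives a reaction energy of -8.6 kcal/mol at B3LYP/def2-SVP and of -2.5 kcal/mol at B3LYP-D3(BJ)/def2-SVP: a shift of +6.1 kcal/mol. Within the class, over 384 counted steps, the median shift is +6.2 kcal/mol, with eight of ten between +5.5 kcal/mol and +7.2 kcal/mol; among those counted, this step lies inside that span. As to a further step of the class, its reaction energy at B3LYP/def2-SVP plus 6.2 kcal/mol stands for the one at B3LYP-D3(BJ)/def2-SVP, allowing 1.0 kcal/mol, that span's farthest reach from its median; the margin tells how well the one level can stand in for the other in this class, not how accurate either is. This step by the rule: -8.6 kcal/mol plus 6.2 kcal/mol comes to -2.4 kcal/mol; at B3LYP-D3(BJ)/def2-SVP the calculation gives -2.5 kcal/mol; 0.1 kcal/mol apart, inside the margin.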